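Start with the frontier orbitals of the two molecules in this step, drawn as `C1CC[CH:5]=[N+:4]([O-:3])C1.FC(F)(F)[N:7]=[CH2:1]>>FC(F)(F)[N:7]1[O:3][N:4]2CCCC[C@H:5]2[CH2:1]1`. Partner A is `[O-:3][N+:4]1=[CH:5]CCCC1`, which bears O3, N4 and C5, and partner B is `[CH2:1]=[N:7]C(F)(F)F`, which bears C1 and N7. The calculation places the HOMO of partner A at -5.6 eV at B3LYP-D3(BJ)/def2-SVP and the LUMO of partner A at -0.4 eV at B3LYP-D3(BJ)/def2-SVP. Partner B has the HOMO of partner B at -8.4 eV at B3LYP-D3(BJ)/def2-SVP and the LUMO of partner B at -1.7 eV at B3LYP-D3(BJ)/def2-SVP. Which pairing of a filled orbital with an empty one has the narrower gap? The gap from the HOMO of partner A to the LUMO of partner B at B3LYP-D3(BJ)/def2-SVP, 3.9 eV, is smaller than the gap from the HOMO of partner B to the LUMO of partner A at B3LYP-D3(BJ)/def2-SVP, 7.9 eV.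

As drawn, from left to right, this step is a 1,3-dipolar cycloaddition of a nitrone to an imine. This way round is one of two ways in which these two partners could add; calculation alone does not settle which way such partners take in an experiment.

Now the drawing. Partner A is a six-membered ring in which C5 is double-bonded to the positively charged N4, and N4 carries the negatively charged O3. Partner B has the trifluoromethyl group on N7, and C1 is a bare methylene end. Two bonds form, C5-C1 and O3-N7, and they close a new five-membered ring of C1, C5, N4, O3 and N7. C5-N4 drops to a single bond, and so does C1-N7. Which of the two new bonds has come further at the transition state? Does charge pass from one partner to the other on the way there?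

The bond orders are of Wiberg's kind, in the IAO basis and the charges are IAO charges, at B3LYP-D3(BJ)/def2-SVP. The optimised saddle point has C5-C1 at 1.83 Å and O3-N7 at 2.33 Å at the transition state. In terms of bond order, C5-C1 stands at 61% of its change in bond order, and O3-N7 stands at 27% of its change in bond order. Along the path O3-N7 lags behind C5-C1. This is a central transition state, and the path runs in one stage. As for the electrons, partner A has given up 0.27 e of charge at the transition state, and partner B has taken up 0.27 e of charge at the transition state.

Next come the energies. The setting, unless another is named: electronic energy, ωB97M-V/def2-TZVP//B3LYP-D3(BJ)/def2-SVP, the gas phase, with a barrier measured from the separated molecules. What does it cost to bend each molecule into shape? Partner A needs 14.9 kcal/mol of electronic energy to distort partner A into its transition-state shape at B3LYP-D3(BJ)/def2-SVP in the gas phase. Partner B needs 19.4 kcal/mol of electronic energy to distort partner B into its transition-state shape at B3LYP-D3(BJ)/def2-SVP in the gas phase. Against these costs stands an electronic interaction energy of -28.3 kcal/mol between the two distorted partners at the transition state at B3LYP-D3(BJ)/def2-SVP in the gas phase. How high is the climb overall? The step has a barrier of 13.5 kcal/mol above the separated molecules, in electronic energy at ωB97M-V/def2-TZVP//B3LYP-D3(BJ)/def2-SVP in the gas phase. Where does it end? The new ring comes out with a reaction energy of -2.3 kcal/mol between the separate, relaxed molecules of the two sides, in electronic energy at ωB97M-V/def2-TZVP//B3LYP-D3(BJ)/def2-SVP in the gas phase. This step's numbers are for its endo transition state.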